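How high is the barrier of the step `C1[C:9](=[O:4])[CH2:7][CH:6]1[OH:1]>>C([C:9]([OH:4])=[CH2:7])[CH:6]=[O:1]`, where does it stand among its like, and what is to be allowed for on a next step of its kind? A hydroxyl group sits on C6 and a ketone oxygen, O4, sits on C9, and the methylene carbon C7 stands between these two carbons. A class here gathers steps in which the same bonds change; in this step a hydrogen-oxygen bond forms, a carbon-carbon bond breaks, a hydrogen-oxygen bond breaks, a carbon-carbon single bond becomes a double bond, a carbon-oxygen single bond becomes a double bond and a carbon-oxygen double bond becomes a single bond; its fellow members are steps that start from one molecule, from two public data sets, recomputed here. Membership goes by the changing bonds and by which of them share an atom, not by what else the molecule bears; the largest member has 10 non-hydrogen atoms. The reactant `[O:4]=[C:9]1C[CH:6]([OH:1])[CH2:7]1` is a hydroxycyclobutanone: its ring of four carbons holds C6, C7, C9 and one unlabelled methylene carbon, which links C6 back to C9. C6 carries one hydrogen beside its hydroxyl group, and C7 carries two hydrogens. The hydroxyl hydrogen H1 passes from O1 to the ketone oxygen: O1-H1 breaks and O4-H1 forms. C6-C7 breaks, which opens the ring. O1-C6 rises to a double bond, C9-C7 rises to a double bond, and C9-O4 drops to a single bond. At the saddle point the reacting atoms H1, O1, C6, C7, C9 and O4 form a ring of six atoms. The product `[CH2:7]=[C:9]([OH:4])C[CH:6]=[O:1]` is an open-chain enol aldehyde, with an aldehyde group at C6, a hydroxyl group on C9 and a terminal methylene group at C7. Electronic energies in the gas phase, barriers from the minimum at the reactant end of the path; both levels on geometries from B3LYP-D3(BJ)/def2-SVP. Between B3LYP-D3(BJ)/def2-SVP and ωB97M-V/def2-TZVP this step's barrier moves by +4.6 kcal/mol: from 31.9 kcal/mol to 36.5 kcal/mol. In its class, 36 steps computed alike, the same change comes to +6.0 kcal/mol in the median and to between +4.0 kcal/mol and +7.6 kcal/mol in eight of ten: this step lies inside that span. For a next step computed alike expect the barrier at ωB97M-V/def2-TZVP within 2.0 kcal/mol of its barrier at B3LYP-D3(BJ)/def2-SVP plus the class's median: of the steps counted, eight of ten or more bear that out. Taken as it is, this step's barrier at B3LYP-D3(BJ)/def2-SVP misses the one at ωB97M-V/def2-TZVP by 4.6 kcal/mol; adding the median gives 37.9 kcal/mol and leaves 1.4 kcal/mol: within the allowance. The 36 steps counted include this step.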